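Groups on and next to the reacting atoms, as drawn: `O=C([C@H]1C[C@H:2]2[CH:5]=[CH:9][C@@H:6]1[N:8]=[N:4]2)C(F)(F)F>>O=C([C@H]1C[CH:2]=[CH:5][CH:9]=[CH:6]1)C(F)(F)F.[N:4]#[N:8]`. C6 bears one hydrogen and is bonded to the ring carbon that carries the trifluoroacetyl group, a ketone with a trifluoromethyl group on its carbonyl carbon. C2 also bears one hydrogen, and its neighbour on the saturated side is a methylene carbon, which links it to that same acyl-bearing carbon. Neither C2 nor C6 carries a substituent of its own. The carbon skeleton of the reactant is a six-membered ring with one alkene in it, between C5 and C9. Two nitrogens joined by a double bond span this ring, N4 on C2 and N8 on C6. In the reaction C2-N4 and N8-C6 break, and no pair of atoms that was apart becomes bonded. N4-N8 leaves as the triple bond of free dinitrogen. In the carbon ring C9-C5 drops to a single bond, while C2-C5 and C6-C9 each rise to a double bond, and in place of its nitrogen each of C2 and C6 now bears that new double bond.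

We have computed 49 reactions of this reaction's class ourselves and counted them into a card (the numbers of one class's reactions, counted together); as drawn, each of them is a retro-Diels-Alder loss of dinitrogen from the bridged adduct of an azine and an alkene or allene; all of them start from the adduct of 3-methyl-1,2,4,5-tetrazine, pyridazine or a 1,2,4-triazine, and a monosubstituted alkene, an (E)-1,2-disubstituted alkene, a 1,1-disubstituted or trisubstituted alkene, or a cyclopropene; they have 14 to 17 non-hydrogen atoms in all. All energies here are electronic, at ωB97M-V/def2-TZVP//B3LYP-D3(BJ)/def2-SVP in the gas phase, and a barrier is measured from the minimum at the reactant end of the path. Half of the card's barriers lie under 11.2 kcal/mol, half over it; the middle eight tenths reach from 9.3 kcal/mol to 12.3 kcal/mol. With each member left out in turn, the median of the others misses its barrier by 1.3 kcal/mol on the mean and comes within two kcal/mol for 88% of them. Made without this reaction, the estimate is 11.2 kcal/mol. 10.1 kcal/mol is the barrier from this reaction's own calculation. Against the card's middle eight tenths this barrier lies inside the span. At 1.1 kcal/mol too high, the estimate's miss is about as large as the card's mean error of 1.3 kcal/mol. The card tells the two breaking bonds by their length: in each of its reactions the shorter one and the longer one; at the saddle point, the shorter breaking bond (C2-N4 here): between 1.77 Å and 1.82 Å in eight of ten of the card's reactions, 1.80 Å by the card's estimate, 1.81 Å in the calculation; the longer breaking bond (N8-C6 here): between 1.81 Å and 1.86 Å in eight of ten of the card's reactions, 1.83 Å by the card's estimate, 1.83 Å in the calculation.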